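Two new bonds have to form here: which one gets made first, the carbon-carbon bond or the nitrogen-nitrogen bond? The drawing to start from is `O=C1CC[N+:2](=[CH2:3])[N-:9]1.C/[CH:7]=[N:6]/C>>C[C@H:7]1[CH2:3][N:2]2CCC(=O)[N:9]2[N:6]1C`. The step drawn here, read from left to right, is a 1,3-dipolar cycloaddition of an azomethine imine to an imine. This way round is computed here as a rival to the other one; whether partners of these two kinds take it in an experiment is not said here. For the bookkeeping, partner A is `[CH2:3]=[N+:2]1CCC(=O)[N-:9]1`, which bears N2, C3 and N9, and partner B is `C/[CH:7]=[N:6]/C`, which bears N6 and C7.

Partner A is a five-membered ring with a carbonyl group in it. N2 carries the formal plus charge and a double bond out of the ring to C3, a methylene end. N9 carries the formal minus charge and is bonded to N2 and to the carbonyl carbon. Partner B is a small open chain: C7 bears a methyl group and a hydrogen, N6 bears a methyl group, and a double bond joins the two.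

Comparing the two sides of the arrow, C3-C7 forms and N9-N6 forms. The product is two five-membered rings sharing two nitrogen atoms. Nothing breaks outright. C3-N2 drops to a single bond, and C7-N6 drops to a single bond.

That leaves plain questions. How far has each new bond come at the saddle point? Does charge pass between the partners, and in which direction? What does the climb cost, and where does the step finish?

Take the geometry of the exo transition state. The optimised structure has C3-C7 at 1.87 Å and N9-N6 at 2.41 Å at the transition state. For scale, the finished ring has C3-C7 at 1.54 Å at the product end of the path and N9-N6 at 1.40 Å.

Distances alone leave the progress of each bond open. By bond order is meant the Wiberg bond order in the IAO basis, by charge the IAO charge, at B3LYP-D3(BJ)/def2-SVP. The bond order of N9-N6 at the transition state, 0.26, is smaller than that of C3-C7, 0.57. Put as progress, C3-C7 stands at 58% of its change in bond order at the transition state, and N9-N6 stands at 27% of its change in bond order. The two bonds drawn double on the left appear as C3-N2 with a bond order of 1.24 and C7-N6 with a bond order of 1.42. Now the opening question: along the path C3-C7 changes before N9-N6, and along the path the bonds change in one stage. The step has a synchronicity of 0.63 at the transition state, and this is a central transition state.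

Next, the direction of charge. Partner A has given up 0.08 e of charge at the transition state, and partner B has taken up 0.08 e of charge at the transition state. At N9, the atom drawn with the minus charge, the path has N9 with a charge of -0.35 e at the reactant end of the path and then N9 with a charge of -0.26 e at the transition state.

Then the cost. What follows is electronic energy at ωB97M-V/def2-TZVP on geometries from B3LYP-D3(BJ)/def2-SVP in the gas phase wherever nothing else is named, with each barrier counted from the complex of the two partners. The calculation gives a 33.8 kcal/mol barrier in electronic energy above the complex of the two partners at ωB97M-V/def2-TZVP//B3LYP-D3(BJ)/def2-SVP in the gas phase. And with a polar liquid around the molecules? Going from the gas phase to the SMD (solvation model based on density) continuum model of acetonitrile at B3LYP-D3(BJ)/def2-SVP, in electronic energy, raises the barrier, counted from the separated molecules, by 1.2 kcal/mol. Last comes the finish of the step, with a reaction energy of -2.4 kcal/mol in electronic energy between the minima at the two ends of the path at ωB97M-V/def2-TZVP//B3LYP-D3(BJ)/def2-SVP in the gas phase.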